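Here is the substrate with its pyrrolide partner, so take a moment with the drawing: `O(CC=C(C)C)c1c(ccc(c1)Nc1ncn[c:7](n1)[Cl:3])C#N.c1[n-:4]ccc1>>c1cc(c(OCC=C(C)C)cc1Nc1ncn[c:7](n1)-[n:4]1cccc1)C#N.[Cl-:3]`. The forecaster's first thought was that this ring with its three nitrogens would be poor in electrons and would stabilise negative charge entering it very well. As drawn, the step is an attack of an anion at a halogen-bearing aromatic carbon. Read off the changes yourself: C7-N4 forms and C7-Cl3 breaks.

What should that mean for the climb? The forecaster reasoned that a bare anion would be highly reactive and that the intrinsic barrier should be small. It reasoned too that the two partners would be strongly bound to each other through contacts that would have to be given up in part for N4 to reach C7. The forecaster judged the barrier from those two opposing effects.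

What about the shape of the transition state? The forecaster expected the step to release energy because chloride should be a stable anion. It reasoned that the transition state should then be somewhat early and resemble the addition adduct. The forecaster expected C7-N4 to remain well beyond its final length at that point. It reasoned that the ring would absorb the incoming charge before chloride left, so C7-Cl3 should be stretched only moderately.

Now you can put numbers beside all of that. The origin of geometries and energies is OrbMol v2, which is a neural network potential. The scale is gas-phase electronic energy, from the two partners' complex.

How high is the climb? The calculation yields a barrier of 9.4 kcal/mol. The blind guess of 11.0 kcal/mol for the barrier proved 1.6 kcal/mol too high. And the step overall? You get a reaction energy that comes to -46.5 kcal/mol between the minima at either end, where the products remain together as one complex. One arrangement and conformer of the partners was followed, and a lower one is not ruled out.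

Now for the geometry, where one more convention comes in. GFN2-xTB supplied the Wiberg bond orders and the charges. Where has the charge gone between the partners? The pyrrolide has given up electron density at the saddle point, and the substrate has taken up electron density at the saddle point. Next, how far have the two bonds changed? The saddle point carries C7-N4 with a bond order of 0.30 in the transition state and C7-Cl3 with a bond order of 0.95.

Now the lengths, one bond at a time. The product has C7-N4 of length 1.39 Å in the path's last minimum, and the saddle point has C7-N4 of length 2.21 Å in the transition state. The guess of 1.93 Å for C7-N4 turned out 0.28 Å too short. And the bond that breaks? The reactant has C7-Cl3 of length 1.74 Å at the start of the path, and the saddle point has C7-Cl3 measuring 1.74 Å at the saddle point. The forecast of 1.88 Å for C7-Cl3 lay 0.14 Å too long. The potential mimics ωB97M-V/def2-TZVPD. The energy of the saddle point was lowered by three tenths of a kcal/mol, a shift fitted to DFT on similar steps.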